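`N[O:4][CH:7]1NO[C:8](=O)[O:2]1`

Three bonds carry this step: C8-O4 forms, while C8-O2 breaks and C7-O4 breaks. In the reactant `N[O:4][CH:7]1NO[C:8](=O)[O:2]1` the carbon C7 belongs to a five-membered ring and holds two oxygen atoms of interest. O4 is the oxygen of the aminooxy group outside the ring. O2 is the ring oxygen that links C7 to the carbonyl carbon C8. In the product `N[O:4][C:8](=O)ON[CH:7]=[O:2]` the aminooxy group stands on C8, the ring is open, and C7 keeps O2 alone. C7-O2 rises to a double bond, so that C7 ends as the carbon of a formyl group on nitrogen. The aminooxy oxygen thus passes from C7 to C8, and the ring oxygen is given up by C8 in exchange. At the saddle point the reacting atoms C7, O4, C8 and O2 form a ring of four atoms.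

The saddle point and the minima on both sides of it were optimised at B3LYP-D3(BJ)/def2-SVP; each further level enters as a single point on those structures. How high is the barrier of such an exchange, and by how much does the number differ when the level is changed? As a convention for what comes next, barriers are counted from the minimum at the reactant end of the path; unless something else is named they are given in electronic energy, in the gas phase, at B3LYP-D3(BJ)/def2-SVP.

The differences come before the barriers. For one of the two further levels, in electronic energy in the gas phase, the change from B3LYP-D3(BJ)/def2-SVP to M06-2X/def2-TZVP//B3LYP-D3(BJ)/def2-SVP raises the barrier, counted from the minimum at the reactant end of the path, by 5.2 kcal/mol. For the other, in electronic energy in the gas phase, the change from B3LYP-D3(BJ)/def2-SVP to ωB97M-V/def2-TZVP//B3LYP-D3(BJ)/def2-SVP raises the barrier, counted from the minimum at the reactant end of the path, by 1.8 kcal/mol.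

Now the barriers themselves, in the same order of levels. At the geometry's own level the exchange has a 54.8 kcal/mol barrier in electronic energy above the minimum at the reactant end of the path at B3LYP-D3(BJ)/def2-SVP in the gas phase. The next single point yields a 60.0 kcal/mol barrier in electronic energy above the minimum at the reactant end of the path at M06-2X/def2-TZVP//B3LYP-D3(BJ)/def2-SVP in the gas phase. The remaining one yields a 56.6 kcal/mol barrier in electronic energy above the minimum at the reactant end of the path at ωB97M-V/def2-TZVP//B3LYP-D3(BJ)/def2-SVP in the gas phase.

What is the energy of the open product against the ring? The geometry's own level finds a reaction energy of -2.6 kcal/mol in electronic energy between the minima at the two ends of the path at B3LYP-D3(BJ)/def2-SVP in the gas phase. Next stands a reaction energy of 1.1 kcal/mol in electronic energy between the minima at the two ends of the path at M06-2X/def2-TZVP//B3LYP-D3(BJ)/def2-SVP in the gas phase. The list closes with a reaction energy of 1.4 kcal/mol in electronic energy between the minima at the two ends of the path at ωB97M-V/def2-TZVP//B3LYP-D3(BJ)/def2-SVP in the gas phase.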